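Start with the drawing, `CS/[CH:2]=[CH:1]/[CH:9]=[CH2:3].Fc1cccc([CH:7]=[O:5])c1>>CS[C@H:2]1[CH:1]=[CH:9][CH2:3][O:5][C@H:7]1c1cccc(F)c1`. What sits on the reacting atoms? C2 carries the methylthio group and C3 is a bare methylene end of the diene chain. C7 is the aldehyde carbon, bonded to O5 and to an aryl ring with a fluorine meta to it. The step drawn here, read from left to right, is a hetero-Diels-Alder reaction of a diene with a heterodienophile. Two bonds form, C2-C7 and C3-O5, and they close a six-membered ring. C1-C9 rises to a double bond, while C2-C1, C9-C3 and C7-O5 each drop to a single bond.

What would you predict from these structures alone? The forecaster reasoned that the methylthio group made the diene electron rich. It reasoned that the meta fluorine made C7 somewhat more electrophilic. The forecaster judged that joining C2 to C7 and C3 to O5 went against the polarization of the partners. That pairing should push the barrier up, with some relief expected from the sulfur lone pair. The forecaster reasoned that trading two pi bonds for two sigma bonds would release energy. It expected less release than in an all-carbon case because the carbonyl double bond of an aromatic aldehyde was strong and conjugated with the ring.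

Now for the numbers. What follows is electronic energy at ωB97M-V/def2-TZVP on geometries from B3LYP-D3(BJ)/def2-SVP in the gas phase, with each barrier counted from the separated molecules, wherever nothing else is named. How high is the climb? The calculation gives a barrier of 24.2 kcal/mol above the separated molecules, in electronic energy at ωB97M-V/def2-TZVP//B3LYP-D3(BJ)/def2-SVP in the gas phase. The blind forecast of 27.0 kcal/mol for the barrier in electronic energy above the separated molecules at ωB97M-V/def2-TZVP//B3LYP-D3(BJ)/def2-SVP in the gas phase lies 2.8 kcal/mol over the calculated value.

Now change the kind of energy, beginning from that bare electronic value. With zero-point energy included, you have a barrier of 26.4 kcal/mol above the separated molecules, in electronic energy with zero-point energy at ωB97M-V/def2-TZVP//B3LYP-D3(BJ)/def2-SVP in the gas phase. Enthalpy comes to a barrier of 25.3 kcal/mol above the separated molecules, in enthalpy at ωB97M-V/def2-TZVP//B3LYP-D3(BJ)/def2-SVP in the gas phase. And free energy? Here you meet a barrier of 41.3 kcal/mol above the separated molecules, in free energy (harmonic, 1 atm) at ωB97M-V/def2-TZVP//B3LYP-D3(BJ)/def2-SVP in the gas phase.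

What does the treatment of low modes after Grimme do? It gives each vibration an entropy between that of a harmonic oscillator and that of a free rotor, closer to the rotor the softer the vibration. Applied here, it yields a barrier of 41.6 kcal/mol above the separated molecules, in free energy (low modes after Grimme, 1 atm) at ωB97M-V/def2-TZVP//B3LYP-D3(BJ)/def2-SVP in the gas phase. Changing the standard state brings you to a barrier of 39.4 kcal/mol above the separated molecules, in free energy (harmonic, 1 M) at ωB97M-V/def2-TZVP//B3LYP-D3(BJ)/def2-SVP in the gas phase. The Grimme counterpart is a barrier of 39.7 kcal/mol above the separated molecules, in free energy (low modes after Grimme, 1 M) at ωB97M-V/def2-TZVP//B3LYP-D3(BJ)/def2-SVP in the gas phase.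

Next, hold the structures fixed and change the method. Keeping the structures of the saddle point and of the minima on both sides as B3LYP-D3(BJ)/def2-SVP gave them, the barrier in electronic energy above the separated molecules in the gas phase is 17.2 kcal/mol at B3LYP-D3(BJ)/def2-SVP, 21.8 kcal/mol at B3LYP-D3(BJ)/def2-TZVP, 20.7 kcal/mol at M06-2X/6-311+G(d,p), 24.2 kcal/mol at ωB97X-D/6-311+G(d,p) and 24.2 kcal/mol at ωB97M-V/def2-TZVP. Take the shifts in turn. First, with B3LYP-D3(BJ)/def2-SVP as the reference, B3LYP-D3(BJ)/def2-TZVP//B3LYP-D3(BJ)/def2-SVP gives a barrier, counted from the separated molecules, that is 4.6 kcal/mol higher, in electronic energy in the gas phase. Next, with B3LYP-D3(BJ)/def2-SVP as the reference, M06-2X/6-311+G(d,p)//B3LYP-D3(BJ)/def2-SVP gives a barrier, counted from the separated molecules, that is 3.5 kcal/mol higher, in electronic energy in the gas phase. Finally, with B3LYP-D3(BJ)/def2-SVP as the reference, ωB97X-D/6-311+G(d,p)//B3LYP-D3(BJ)/def2-SVP gives a barrier, counted from the separated molecules, that is 7.0 kcal/mol higher, in electronic energy in the gas phase.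

Where does the step lead? The path has a reaction energy of -9.4 kcal/mol between the minima at the two ends of the path, in electronic energy at ωB97M-V/def2-TZVP//B3LYP-D3(BJ)/def2-SVP in the gas phase. The starting method gives a reaction energy of -5.0 kcal/mol between the minima at the two ends of the path, in electronic energy at B3LYP-D3(BJ)/def2-SVP in the gas phase. The free molecules show a reaction energy of -23.9 kcal/mol between the separate, relaxed molecules of the two sides, in electronic energy at ωB97M-V/def2-TZVP//B3LYP-D3(BJ)/def2-SVP in the gas phase. The blind forecast of -17.0 kcal/mol for the reaction energy in electronic energy between the separate, relaxed molecules of the two sides at ωB97M-V/def2-TZVP//B3LYP-D3(BJ)/def2-SVP in the gas phase lies 6.9 kcal/mol over the calculated value.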